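The bonds to be made and broken are all labelled in `COC(=O)[CH:4]=[N+:1]=[N-:6].CN(C)[C:9]#[N:2]>>COC(=O)[C@H:4]1[N:1]=[N:6][N:2]=[C:9]1N(C)C`. The step drawn here, read from left to right, is a 1,3-dipolar cycloaddition of a diazo compound to a nitrile. Two bonds form: C4-C9 and N6-N2. No bond breaks outright. C4-N1 drops to a single bond, and C9-N2 drops to a double bond. N1-N6 is drawn as a double bond on both sides of the arrow.

On the left stands the diazo compound. Its carbon, C4, carries one hydrogen and a methyl ester group, and it is double-bonded to N1. N1 bears a formal plus charge, and the terminal atom N6 bears a formal minus charge. The chain C4, N1, N6 is the three-atom unit of the reaction.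

The nitrile is the two-atom unit. Its carbon, C9, carries the dimethylamino group, and its nitrogen, N2, has the triple bond to C9 as its sole bond. The new bonds join C4 to C9 and N6 to N2, one at each end of the three-atom unit. Nothing changes inside the ester group or the dimethylamino group as drawn.

The product is drawn with formal charges gone and holds a new ring of five atoms, three nitrogens and two carbons. C4 now has four single bonds, to its hydrogen, the ester group, N1 and C9. C9 bears the dimethylamino group and a double bond to N2, and N6 is singly bonded to N2.

Electronic energies in the gas phase, barriers from the separated molecules; both levels on geometries from B3LYP-D3(BJ)/def2-SVP. From B3LYP-D3(BJ)/def2-SVP to ωB97M-V/def2-TZVP this step's barrier goes from 20.7 kcal/mol to 24.6 kcal/mol: by +3.9 kcal/mol. Of its class 47 steps are computed alike: for them that move has a median of +3.5 kcal/mol, and eight of ten lie between +2.8 kcal/mol and +7.6 kcal/mol: this step lies inside that span. For a next step of this class computed alike: add the class's median to the barrier at B3LYP-D3(BJ)/def2-SVP and allow for 4.1 kcal/mol: in eight of ten or more of these steps the sum lay that near the barrier at ωB97M-V/def2-TZVP. On this step itself 20.7 kcal/mol with the median added gives 24.2 kcal/mol, 0.4 kcal/mol from the 24.6 kcal/mol at ωB97M-V/def2-TZVP: within that allowance; without the median added the miss is 3.9 kcal/mol; this step is one of the 47 steps counted.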